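The ring in which the bonds change has five atoms, and the reaction as drawn shows them: `COC(=O)[N:5]=[N+:8]=[N-:2].CC(C)O[CH:1]=[CH2:6]>>COC(=O)[N:5]1[N:8]=[N:2][C@@H:1](OC(C)C)[CH2:6]1`. As drawn, from left to right, this step is a 1,3-dipolar cycloaddition of an azide to an alkene. N5, N8 and N2 belong to the azide, C1 and C6 to the alkene. N5 carries the ester group and C1 the isopropoxy group, while C6 is the methylene end. The new bonds are N5-C6 and N2-C1, and C6-C1 drops to a single bond, as does N5-N8. Two molecules go in and one ring comes out.

Before I plan around this step, I want its barrier for my notebook, and that raises questions. A saddle point is one structure, yet its height can be quoted in several ways. Which kind of energy is being quoted? From which starting point is it counted?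

For a baseline, the level is ωB97M-V/def2-TZVP//B3LYP-D3(BJ)/def2-SVP in the gas phase, the energies are given in electronic energy and a barrier is counted from the separated molecules, unless something else is named. The saddle point then stands at a 23.8 kcal/mol barrier at ωB97M-V/def2-TZVP//B3LYP-D3(BJ)/def2-SVP in the gas phase, in electronic energy, above the separated molecules. Zero-point energy comes next: the barrier, counted from the separated molecules, moves by 0.6 kcal/mol when electronic energy with zero-point energy takes the place of electronic energy at B3LYP-D3(BJ)/def2-SVP in the gas phase: the two values count as about the same. Enthalpy is the following entry, and the climb comes out as a 24.1 kcal/mol barrier at ωB97M-V/def2-TZVP//B3LYP-D3(BJ)/def2-SVP in the gas phase, in enthalpy, above the separated molecules. Harmonic free energy is the next kind: the barrier, counted from the separated molecules, rises by 12.1 kcal/mol when free energy (harmonic, 1 atm) takes the place of electronic energy at B3LYP-D3(BJ)/def2-SVP in the gas phase. In that kind of energy the calculation arrives at a 35.9 kcal/mol barrier at ωB97M-V/def2-TZVP//B3LYP-D3(BJ)/def2-SVP in the gas phase, in free energy (harmonic, 1 atm), above the separated molecules. With the other standard state, the entry is a 34.0 kcal/mol barrier at ωB97M-V/def2-TZVP//B3LYP-D3(BJ)/def2-SVP in the gas phase, in free energy (harmonic, 1 M), above the separated molecules.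

Soft vibrations get separate treatment in the scheme after Grimme: each vibration's entropy lies between that of a harmonic oscillator and that of a free rotor, the softer the vibration the closer to the rotor, while zero-point energy and enthalpy stay harmonic. This treatment brings a 37.5 kcal/mol barrier at ωB97M-V/def2-TZVP//B3LYP-D3(BJ)/def2-SVP in the gas phase, in free energy (low modes after Grimme, 1 atm), above the separated molecules. Its entry for the other standard state is a 35.6 kcal/mol barrier at ωB97M-V/def2-TZVP//B3LYP-D3(BJ)/def2-SVP in the gas phase, in free energy (low modes after Grimme, 1 M), above the separated molecules.

Every barrier so far starts from the separated molecules. There is a second place to start. From that second start, the computed climb is a 29.8 kcal/mol barrier at ωB97M-V/def2-TZVP//B3LYP-D3(BJ)/def2-SVP in the gas phase, in electronic energy, above the complex of the two partners. The same start with the Grimme treatment brings a 30.5 kcal/mol barrier at ωB97M-V/def2-TZVP//B3LYP-D3(BJ)/def2-SVP in the gas phase, in free energy (low modes after Grimme, 1 atm), above the complex of the two partners.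

Where does the step lead? Its end point is `COC(=O)N1C[C@H](OC(C)C)N=N1`, a ring of five atoms. The step has a reaction energy of -22.8 kcal/mol at ωB97M-V/def2-TZVP//B3LYP-D3(BJ)/def2-SVP in the gas phase, in electronic energy, between the minima at the two ends of the path. The same step shows a reaction energy of -17.4 kcal/mol at B3LYP-D3(BJ)/def2-SVP in the gas phase, in electronic energy, between the minima at the two ends of the path.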